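This case turns on what is drawn around the reacting atoms in `C/[N:5]=[C:3](\C)[CH-:1][N+:9]#[C:7]c1cccc(C(F)(F)F)c1>>C[n:5]1[c:3](C)[cH:1][n:9][c:7]1-c1cccc(C(F)(F)F)c1`. On the left, N5 bears a methyl group and C3 bears a second one; C1 bears a single hydrogen, and C7 bears a phenyl ring with a trifluoromethyl group in the meta position. The step drawn here, read from left to right, is a ring closure of a C-imidoyl nitrile ylide to an imidazole.

The reactant is an open chain that runs through N5, C3, C1, N9 and C7 in that sequence. N5 is double-bonded to C3, C3 is singly bonded to C1, C1 is singly bonded to N9, and N9 is triple-bonded to C7. Its formal charges are minus on C1 and plus on the neighbouring N9, and N5 and C7 stand at the two ends of the chain. The product, `Cc1cnc(-c2cccc(C(F)(F)F)c2)n1C`, carries no formal charge on any atom. It is a five-membered ring containing two nitrogen atoms.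

The one new bond is C7-N5, and it closes the ring. No bond between any two atoms is lost as drawn. C3-N5 drops to a single bond, and C1-C3 rises to a double bond. Written with localised bonds, the product has a double bond at C7-N9, where the reactant has a triple bond. On the product side, N5 is bonded to three carbon atoms: its methyl carbon, C3 and C7. C7 is bonded to both ring nitrogens and to the phenyl ring, and N9 bears no substituent.

By reaction energy is meant the difference between the reactant and the product, each at its lowest located minimum; the two levels differ in how the energy is computed, not in the structures: the geometries are those of B3LYP-D3(BJ)/def2-SVP; the comparison is of electronic energies in the gas phase. This step's reaction energy reads -59.4 kcal/mol at B3LYP/def2-SVP and -61.3 kcal/mol at B3LYP-D3(BJ)/def2-SVP: a shift of -1.9 kcal/mol. Among the 43 steps counted for this class, the same change of level shifts the reaction energy by -2.1 kcal/mol in the median, by -2.8 kcal/mol to -0.8 kcal/mol in eight of ten; among those counted, this step lies inside that span. As to a further step of the class, the reaction energy at B3LYP-D3(BJ)/def2-SVP is estimated as the one at B3LYP/def2-SVP less 2.1 kcal/mol, usually to within 1.3 kcal/mol, that span's farthest reach from its median; the margin tells how well the one level can stand in for the other in this class, not how accurate either is. Worked on this step, -59.4 kcal/mol less 2.1 kcal/mol makes -61.5 kcal/mol, against -61.3 kcal/mol at B3LYP-D3(BJ)/def2-SVP; the two values lie 0.2 kcal/mol apart, inside the margin.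

How often such an estimate holds was counted on some computed cases of the class; for further cases it may hold less often.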